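The question is where on its path the saddle point of the step `c1coc([C:7](CCC/[CH:3]=[CH:9]/[CH:6]=[CH2:5])=[CH2:1])n1>>c1coc([C@:7]23CCC[C@@H:3]2[CH:9]=[CH:6][CH2:5][CH2:1]3)n1` lies, and where that places the step among others of its class.

C7 carries the oxazole ring, bonded through the ring carbon that lies between the ring oxygen and the ring nitrogen. C7 also carries a tether of three methylene groups and is doubly bonded to C1, a methylene end with two hydrogens and no other substituent. At the other end of the tether stands C3, which bears one hydrogen and is doubly bonded to C9. C9 bears one hydrogen and is singly bonded to C6. C6 bears one hydrogen as well and is doubly bonded to C5, a second methylene end with two hydrogens. Of the four carbons that gain a new bond, C7 alone bears a ring, C3 and C7 bear the tether, and C1 and C5 bear hydrogens alone. The reactant is therefore an open chain with the oxazole ring at one end and the diene at the other.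

As drawn, from left to right, this step is an intramolecular Diels-Alder reaction.

The diene is the run of four carbons C3, C9, C6 and C5, and its partner is the two-carbon unit C1-C7. Two bonds form. C5-C1 forms between the two methylene ends, and C3-C7 forms between the carbon that bears the tether at the diene and the carbon that bears the oxazole ring. C1-C7 drops to a single bond. C5-C6 drops to a single bond. C9-C3 drops to a single bond. C6-C9 rises to a double bond. The bonds of the oxazole ring stand on neither side of this account.

In the product `[CH:6]1=[CH:9][C@H:3]2CCC[C@:7]2(c2ncco2)[CH2:1][CH2:5]1`, C7, C3, C9, C6, C5 and C1 make up a six-membered ring, and C7, C3 and the three tether methylene groups make up a five-membered ring. The two rings share C3-C7. C7 now has four carbon neighbours and no hydrogen: C1, C3, one tether methylene and the oxazole ring carbon. C3 keeps its one hydrogen, and C5 and C1 are now neighbouring methylene groups of the six-membered ring.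

Counted from the minimum at the reactant end of the path, the energies are electronic, at B3LYP-D3(BJ)/def2-SVP in the gas phase; how far a bond has come is measured by the share made of its change in Wiberg bond order from end to end of the path. The barrier comes to 18.4 kcal/mol, the reaction energy to -28.4 kcal/mol. At the saddle point C5-C1 measures 2.16 Å (bond order 0.43) and C3-C7 measures 2.36 Å (bond order 0.25). 34%: so far, on the mean, the two forming bonds have come at the saddle point; over 166 steps of the class, computed alike, the median is 35%, and the middle eight tenths run from 33% to 38%: this step lies at the lower edge of that span. Of these steps the half with a reaction energy of -36.3 kcal/mol or under has its saddle points at a median of 34%, the other half at 37%: in this class the bonds have come less far at the saddle points of the more downhill steps; this step is of the less downhill half. Three classes computed alike, in the order of their median reaction energies, each with that median and with the median of how far the bonds have come at its saddle points: this step's class, 166 steps: -36.3 kcal/mol, 35%; a propargyl Claisen-type [3,3]-sigmatropic rearrangement to an allene, 120 steps: -24.9 kcal/mol, 38%; an azide-tetrazole ring closure, 382 steps: +0.9 kcal/mol, 36%. At the more reliable ωB97M-V/def2-TZVP the median reaction energy for the azide-tetrazole ring closure would be about -5 kcal/mol in place of +0.9 kcal/mol, so over half of the steps counted for it are downhill, not uphill.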